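`O=[N+]([O-])[C:3](/[CH:4]=[CH:7]\[CH:10]=[CH2:1])=[C:8]=[O:6]`

What does this nitro-bearing ketene turn into when its chain closes up, and how should I read the energy of that step?

Let us take it patiently, from the drawing. On the left, a nitro group sits on C3, next to the ketene's carbonyl carbon C8, and C1 is the methylene end of the chain; the whole step as drawn is `O=[N+]([O-])[C:3](/[CH:4]=[CH:7]\[CH:10]=[CH2:1])=[C:8]=[O:6]>>O=[N+]([O-])[C:3]1=[CH:4][CH:7]=[CH:10][CH2:1][C:8]1=[O:6]`.

The step drawn here, read from left to right, is a six-electron ring closure of a dienylketene to a cyclohexa-2,4-dienone.

The left-hand molecule is an open-chain ketene with a diene in its chain. The right-hand molecule is a cyclic ketone that carries the nitro group on its ring. That ring counts six carbon atoms, all of them taken from the chain.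

One new bond appears on the product side: C8-C1 forms, joining the carbonyl carbon to the methylene end. No bond breaks outright in the drawing, and the remaining change lies in where the double bonds stand. C8-C3 drops to a single bond, and C3-C4 rises to a double bond. Further along the chain, C4-C7 drops to a single bond, and C7-C10 rises to a double bond. C10-C1 drops to a single bond as well, which leaves C1 as a methylene group inside the ring.

The geometries, the harmonic frequencies and the energies all come from one level, B3LYP-D3(BJ)/def2-SVP in the gas phase; a reaction energy here is the product side's energy less the reactant side's, taken between the reactant and the product, each at its lowest located minimum; throughout this class one molecule becomes another.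

This step has an electronic reaction energy of -22.9 kcal/mol; with zero-point energy it stands at -21.2 kcal/mol: a correction of +1.7 kcal/mol.

Zero-point energy is what vibrations hold even at absolute zero; the number of molecules stays the same, so no free motion is traded for vibration: the correction comes from vibrations that have grown stiffer or softer.

Over 14,077 computed steps of every class in which one molecule becomes another (up to 26 non-hydrogen atoms), the corrections centre on a median of 0.0 kcal/mol, with four in five between -0.9 kcal/mol and +1.8 kcal/mol; a step of an unknown class can go by its electronic reaction energy alone, give or take 1.8 kcal/mol.

Counting this class alone, 127 steps give a median correction of +1.8 kcal/mol, four in five between +1.6 kcal/mol and +2.3 kcal/mol; this step's own correction lies inside that range.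

With the class known, add 1.8 kcal/mol to a further step's electronic reaction energy to get the one with zero-point energy, with a margin of 0.5 kcal/mol (how far that range reaches from its median); both margins are on the correction between the two kinds of energy, neither on the level's own error.

Worked on this step, the rule by the count of molecules keeps -22.9 kcal/mol; computed: -21.2 kcal/mol; 1.7 kcal/mol apart, inside the count's margin of 1.8 kcal/mol.

The class's rule yields -22.9 kcal/mol plus 1.8 kcal/mol, that is -21.1 kcal/mol, and leaves 0.1 kcal/mol to the computed -21.2 kcal/mol: inside the class's margin of 0.5 kcal/mol; the nearer estimate is the class's.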